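Bonds to make and break, by label, read straight off the drawn step: `C/[N:3]=[N+:6](\C)[N-:7]C(=O)C(F)(F)F.C[C:8]([N+](=O)[O-])=[CH2:2]>>C[N:3]1[N:6](C)[N:7](C(=O)C(F)(F)F)[CH2:2][C@@:8]1(C)[N+](=O)[O-]`. As drawn, from left to right, this step is a 1,3-dipolar cycloaddition of an azimine to an alkene.

Two molecules on the left. The azimine `C/[N:3]=[N+:6](\C)[N-:7]C(=O)C(F)(F)F` is an open chain of three nitrogens, N3, N6 and N7, drawn with a double bond from N3 to N6, a positive charge on N6 and a negative charge on N7. The alkene `C[C:8]([N+](=O)[O-])=[CH2:2]` has its double bond between C8 and C2. One molecule on the right: `C[N:3]1[N:6](C)[N:7](C(=O)C(F)(F)F)[CH2:2][C@@:8]1(C)[N+](=O)[O-]`.

New on the product side: N3-C8 and N7-C2, one bond at each end of the nitrogen chain, one to each alkene carbon. Two bonds form. Gone are the two double bonds: N3-N6 drops to a single bond, and C8-C2 drops to a single bond. Neither pair comes apart, and the drawing has no bond that breaks outright. The charges drawn on N6 and N7 are gone from the product as well.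

At the reacting atoms: N3 carries a methyl group and N7 a trifluoroacetyl group. C8 carries a methyl group and the nitro group, and C2 is a plain methylene end. The product's ring has five atoms, three nitrogens and two carbons, and every ring bond is single. C8 is drawn with a defined configuration in the product. The transition state has the endo shape, with nitro as the reference group.

Both reaction energies are differences between the separate, relaxed molecules of the two sides, product side less reactant side; the geometries, the harmonic frequencies and the energies all come from one level, B3LYP-D3(BJ)/def2-SVP in the gas phase; throughout this class two molecules become one. This step's reaction energy: -43.0 kcal/mol in electronic energy, -38.9 kcal/mol with zero-point energy; the correction is +4.1 kcal/mol. The correction is a change in zero-point energy, the energy that every vibration keeps even at absolute zero: where two molecules join, part of their translation and rotation turns into new vibrations, which add to the product side's zero-point energy. Whatever the class, over 22,029 computed steps in which two molecules become one, the largest with 28 non-hydrogen atoms, the corrections centre on a median of +4.5 kcal/mol, with four in five between +3.4 kcal/mol and +5.6 kcal/mol; a step of an unknown class can go by this: add 4.5 kcal/mol to its electronic reaction energy, give or take 1.1 kcal/mol. That count is mostly of cycloadditions, though, and a whole class of any kind can lie outside its margin. Narrowed to this class (232 counted steps) the median correction is +4.6 kcal/mol and four in five fall between +4.2 kcal/mol and +5.1 kcal/mol; this step's own correction lies under that range. The reaction energy with zero-point energy of a further step of this class is estimated by its electronic reaction energy plus 4.6 kcal/mol, the margin being 0.5 kcal/mol (how far that range reaches from its median); neither margin says how accurate a reaction energy is at this level: each measures the spread of the correction. This step by the coarser rule: -38.5 kcal/mol, against -38.9 kcal/mol from the calculation, a gap of 0.4 kcal/mol, inside that rule's margin of 1.1 kcal/mol. With the class known, -43.0 kcal/mol plus 4.6 kcal/mol comes to -38.4 kcal/mol, which leaves 0.5 kcal/mol to the computed -38.9 kcal/mol, inside the class's margin of 0.5 kcal/mol; of the two the rule by the count of molecules lands nearer; since the class's margin is the longer side of the class's range, a step beyond the end nearer the median can still lie inside that margin.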